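What has to be made, and what has to give way, in `COC(=O)[N-:2]/[N+:4](C)=[N:1]/C.c1csc([C:3]#[CH:8])c1>>COC(=O)[N:2]1[N:4](C)[N:1](C)[CH:8]=[C:3]1c1cccs1`? N1-C8 forms and N2-C3 forms: these are the two new bonds. N1-N4, drawn double in the azimine, drops to a single bond. C8-C3 is drawn as a triple bond in the alkyne and as a double bond in the product. The ester group stands on N2, methyl groups stand on N4 and N1, and the thiophene ring stands on C3, while C8 carries a hydrogen. The product is a five-membered ring of N2, N4, N1, C8 and C3. The step drawn here, read from left to right, is a 1,3-dipolar cycloaddition of an azimine to an alkyne.

Where do the structures come from? The saddle point and the minima on both sides were optimised at B3LYP-D3(BJ)/def2-SVP in the gas phase, and every other level here is a single point on those structures. Two questions are open before any number deserves trust. How high is the barrier at each level, and how far apart do the levels stand? Energies are given in electronic energy at B3LYP-D3(BJ)/def2-SVP in the gas phase, unless something else is named, and a barrier is counted from the separated molecules.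

Start with the geometry's own level, and ask for the height of the barrier. The calculation finds a 5.1 kcal/mol barrier in electronic energy above the separated molecules at B3LYP-D3(BJ)/def2-SVP in the gas phase. And the energy of the product side against the reactant side? For that it has a -63.7 kcal/mol reaction energy in electronic energy between the separate, relaxed molecules of the two sides at B3LYP-D3(BJ)/def2-SVP in the gas phase.

Now keep the structures, change the level, and ask both questions again. The next single point gives a 9.9 kcal/mol barrier in electronic energy above the separated molecules at M06-2X/6-31G(d)//B3LYP-D3(BJ)/def2-SVP in the gas phase. The same single point has a -66.7 kcal/mol reaction energy in electronic energy between the separate, relaxed molecules of the two sides at M06-2X/6-31G(d)//B3LYP-D3(BJ)/def2-SVP in the gas phase. How large is the shift for the barrier? Set against B3LYP-D3(BJ)/def2-SVP, M06-2X/6-31G(d)//B3LYP-D3(BJ)/def2-SVP raises the barrier, counted from the separated molecules, by 4.8 kcal/mol, both in electronic energy in the gas phase.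

Does the number stay put once the basis set is changed as well? A further single point, with another basis set, has a 14.7 kcal/mol barrier in electronic energy above the separated molecules at M06-2X/def2-TZVP//B3LYP-D3(BJ)/def2-SVP in the gas phase. For the two sides of the reaction, it comes to a -59.2 kcal/mol reaction energy in electronic energy between the separate, relaxed molecules of the two sides at M06-2X/def2-TZVP//B3LYP-D3(BJ)/def2-SVP in the gas phase. One thing is left to check, the shift against the level of the geometry. Set against B3LYP-D3(BJ)/def2-SVP, M06-2X/def2-TZVP//B3LYP-D3(BJ)/def2-SVP raises the barrier, counted from the separated molecules, by 9.6 kcal/mol, both in electronic energy in the gas phase.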